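Let us start from what is drawn on the board. The first pair is `N[CH:2]=[CH2:5]` with `C[N:9]=[N+:4]=[N-:3]`, and the ring it gives is `C[N:9]1[N:4]=[N:3][CH:2](N)[CH2:5]1`. The second pair keeps the same azide and takes `C[C:2](N)=[CH2:5]`, giving `C[N:9]1[N:4]=[N:3][C:2](C)(N)[CH2:5]1`. Two new bonds close the ring: C2-N3 forms and C5-N9 forms. C2 carries the amino group in both members. C5 is a plain methylene end, N9 carries the methyl group of the azide, and N3 is the terminal nitrogen. The one change sits directly on C2, an atom that gains a bond: the hydrogen there is replaced by a methyl group.

What would we say with only the drawings in front of us? The forecaster reasoned that the methyl group is a weak donor that might help the ring closure a bit from the enamine side. It also reasoned that N3 would have to approach a carbon that bears both an amino and a methyl group, and that pyramidalizing this carbon should take extra energy. The forecaster judged that this penalty would outweigh the electronic help, and it assumed that the starting complex would feel the methyl group hardly at all. It therefore expected the hydrogen member to have the lower barrier, with a moderate gap to the other.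

Before any energy goes on the board, our convention: energies are given in electronic energy at ωB97M-V/def2-TZVP//B3LYP-D3(BJ)/def2-SVP in the gas phase, unless something else is named, and a barrier is counted from the complex of the two partners. On the ordering, the blind forecast that the hydrogen member would have the lower barrier holds: the barrier in electronic energy above the complex of the two partners at ωB97M-V/def2-TZVP//B3LYP-D3(BJ)/def2-SVP in the gas phase for the methyl member, 29.1 kcal/mol, is higher than that for the hydrogen member, 27.8 kcal/mol. The blind forecast of 2.5 kcal/mol for the gap by which the hydrogen member would lie below the other, both barriers taken in electronic energy above the complex of the two partners at ωB97M-V/def2-TZVP//B3LYP-D3(BJ)/def2-SVP in the gas phase, came out 1.2 kcal/mol too large, which counts as a hit. Written as a plain difference, the barrier in electronic energy above the complex of the two partners at ωB97M-V/def2-TZVP//B3LYP-D3(BJ)/def2-SVP in the gas phase of the methyl member lies 1.3 kcal/mol above that of the hydrogen member.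

Now we look at the two saddle points, each a ring of five reacting atoms. A word on the quantities we use: the bond orders are of Wiberg's kind, in the IAO basis and the charges are IAO charges, at B3LYP-D3(BJ)/def2-SVP. The change sits on C2, and the bond we ask about at once is C2-N3. In the optimised structure, C2-N3 at the transition state of the hydrogen member, 2.22 Å, is longer than C5-N9, 2.10 Å. As for progress, at the transition state of the hydrogen member, C5-N9 and C2-N3 are about equally far along. Turning to the methyl member, C2-N3 at the transition state of the methyl member, 2.22 Å, is longer than C5-N9, 2.13 Å. Across the pair, the two members are about the same in the C2-N3 distance, the C5-N9 distance, the charge on N3, the charge on C5 and the charge on N9, all at the transition state. What about the substituted carbon itself? There the charge on C2 at the transition state of the methyl member, 0.13 e, is more positive than that at the transition state of the hydrogen member, -0.02 e. On the position along the path, the transition state is early in both members. Where the step ends is our remaining question, and the reaction energy in electronic energy between the minima at the two ends of the path at ωB97M-V/def2-TZVP//B3LYP-D3(BJ)/def2-SVP in the gas phase for the hydrogen member, -25.5 kcal/mol, and that for the methyl member, -25.7 kcal/mol, are about the same.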